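In `c1cc(C[S:9][O:7][CH2:3][C:6]#[CH:1])co1>>c1cc(C[S@:9]([CH:1]=[C:6]=[CH2:3])=[O:7])co1`, S9 of the reactant bears two groups: O7, and a methylene group that joins it to a furan ring at a ring carbon with no bond to the ring oxygen. O7 stands on C3, a methylene carbon that carries only hydrogens besides O7 and C6. C6 is the inner carbon of a terminal alkyne, and its end carbon C1 bears one hydrogen. Sulfur and oxygen are joined by a single bond, and the end of the alkyne lies three bonds along the chain from O7. At the transition state, S9, O7, C3, C6 and C1 form a ring of five atoms. The new bond C1-S9 forms between the alkyne end and sulfur, while C3-O7 breaks, and O7 stays on S9 alone. C1-C6 goes from a triple to a double bond, C6-C3 rises to a double bond, and O7-S9 rises to a double bond. The product is a sulfoxide in which S9 bears doubly bonded O7, and C1, C6 and C3 form a chain of two cumulated double bonds that ends in a terminal methylene at C3. Of this reaction's class 38 reactions are computed by us and summarised on a card (the numbers of one class's reactions, counted together); each is, as drawn, a [2,3]-sigmatropic rearrangement of a propargylic sulfenate to an allenyl sulfoxide; these reactions all start from a prop-2-ynyl sulfenate whose sulfur stands on a CH2 group. A barrier counts from the minimum at the reactant end of the path; all energies are electronic, at ωB97M-V/def2-TZVP//B3LYP-D3(BJ)/def2-SVP in the gas phase. Half of the card's barriers lie under 23.1 kcal/mol, half over it; the middle eight tenths reach from 22.3 kcal/mol to 24.0 kcal/mol. How far the median of the others carries as an estimate, the members show: left out in turn and given it, they are missed by 0.5 kcal/mol on the mean; for 100% of them it lies within two kcal/mol. Left out in its turn, this reaction is given 23.1 kcal/mol. 23.5 kcal/mol is the barrier from this reaction's own calculation. Against the card's middle eight tenths this barrier lies inside the span. At 0.4 kcal/mol too low, the estimate's miss is about as large as the card's mean error of 0.5 kcal/mol. At the saddle point, C1-S9: between 2.27 Å and 2.37 Å in eight of ten of the card's reactions, 2.32 Å by the card's estimate, 2.28 Å in the calculation; C3-O7: between 1.83 Å and 1.94 Å in eight of ten of the card's reactions, 1.87 Å by the card's estimate, 1.82 Å in the calculation.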